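`CC(C)(c1ccco1)[C:2]#[CH:9].C[S:7][OH:6]>>CC(C)(c1ccco1)/[CH:2]=[CH:9]/[S@@:7](C)=[O:6]`

`CC(C)(c1cccc(Cl)c1)[C:2]#[CH:9].C[S:7][OH:6]>>CC(C)(c1cccc(Cl)c1)/[CH:2]=[CH:9]/[S@:7](C)=[O:6]`

Read from left to right, both reactions drawn here are of one class: each is a syn addition of a sulfenic acid to an alkyne over five centres, giving the vinyl sulfoxide.

One swap separates the two structures: the 2-furyl member has a 2-furyl ring where the 3-chlorophenyl member has a 3-chlorophenyl ring. The rest of each alkyne is shared. Each alkyne is terminal: C9 is the end carbon and bears its own hydrogen, and C2 is the inner carbon, bonded to a quaternary carbon that also carries two methyl groups and the ring. The partner in both reactions is methanesulfenic acid, in which S7 bears a methyl group and O6, and O6 bears H6.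

Bond changes, for both members: C2-H6 forms, C9-S7 forms, O6-H6 breaks. In the product the former H6 sits on C2 and S7 on C9. C2-C9 is drawn triple in the alkyne and double in the product, and the sulfur-oxygen bond is drawn single in the acid and double in the product.

The changed group sits on the quaternary carbon, which is bonded to C2 and has no bond of its own forming or breaking. The ring is therefore one carbon removed from the reacting atoms, and none of its atoms is labelled. The furan ring has five members, one of them oxygen, and is attached at the carbon beside that oxygen. The benzene ring has six members, with chlorine meta to the attachment point.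

Each member gives a vinyl sulfoxide, with the methylsulfinyl group on C9 and the ring-bearing quaternary carbon on C2, drawn trans across the double bond.

Both levels use one set of geometries, optimised at B3LYP-D3(BJ)/def2-SVP; either member's barrier starts from the separated molecules; the kind of energy and the medium stay the same throughout: electronic energy, in the gas phase; two barriers that lie 1.0 kcal/mol or less apart count as too close to call.

For the 2-furyl member the barrier at B3LYP/def2-SVP is 14.4 kcal/mol, for the 3-chlorophenyl member it is 15.6 kcal/mol, a gap of 1.2 kcal/mol with the 2-furyl member as the lower.

At B3LYP-D3(BJ)/def2-SVP the barrier is 8.0 kcal/mol for the 2-furyl member and 8.5 kcal/mol for the 3-chlorophenyl member: the two lie 0.5 kcal/mol apart, too close to call.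

With the change of level the 2-furyl member's barrier moves by -6.4 kcal/mol and the 3-chlorophenyl member's by -7.1 kcal/mol; taken as the 3-chlorophenyl member's barrier less the 2-furyl member's, the gap is +1.2 kcal/mol at B3LYP/def2-SVP and +0.5 kcal/mol at B3LYP-D3(BJ)/def2-SVP, a move of 0.7 kcal/mol.

Across 212 counted pairs of 169 reactions in this class, a single barrier moves by a median of 6.9 kcal/mol, the gap of a pair by a median of 0.5 kcal/mol, signs left aside; eight of ten gaps stay within 1.2 kcal/mol; where the gap is called at B3LYP/def2-SVP, in 98 pairs, the order holds at B3LYP-D3(BJ)/def2-SVP in 79, turns in none and is too close to call in 19; the count takes in this pair too.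

With a further pair of the class in view, the gap at B3LYP/def2-SVP carries over to B3LYP-D3(BJ)/def2-SVP as it is, within 1.2 kcal/mol in eight cases of ten; a single barrier is another matter: its median move, 6.9 kcal/mol, is at least twice the gap's, 0.5 kcal/mol; these numbers are on the change of level alone, not on how true either level is.

Worked on this pair: a move of 0.7 kcal/mol, within the allowance of 1.2 kcal/mol; the pair's order, called at B3LYP/def2-SVP, comes too close to call at B3LYP-D3(BJ)/def2-SVP.

How often such an estimate holds was counted on some computed cases of the class; for further cases it may hold less often.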